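Notes to self on the vinyl shift in `C=CN(C)NN=O`, going to `C=COn1[nH]n1C`. What the forecaster could see: the two drawn structures, the list of bonds that change, the level and the medium. What it could not see: any energy, any length, any bond order from the calculation.

The bookkeeping from the drawings, with labels as in `C=[CH:2][N:1](C)N[N:6]=[O:3]>>C=[CH:2][O:3][n:6]1[nH][n:1]1C`. C2 is the vinyl carbon attached to N1, and N1 also carries the methyl group. O3 is the nitroso oxygen and N6 the nitroso nitrogen. N1-C2 breaks. C2-O3 forms. N1-N6 forms, and that closes a three-membered ring made of nitrogen atoms only in the product. N6-O3 is drawn double in the reactant and drops to a single bond in the product. The reacting atoms N1, C2, O3 and N6 make a ring of four atoms at the saddle point.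

Now the forecast, retold. The forecaster reasoned that the migrating carbon would have poor orbital overlap on its way from nitrogen to oxygen. It thought that the oxygen would be a weak nucleophile. The forecaster judged that neither the methyl group nor the vinyl group itself could support a partly cationic fragment in flight. It expected the tiny ring of nitrogens with its neighbouring lone pairs to be costly, and it expected the loss of the nitroso double bond to add to that cost. From a product so high in energy the forecaster inferred that the saddle point should lie on the product side. It pictured the new bond to oxygen advanced, the old bond to nitrogen stretched a good way, and the ring bond mostly made. From poor overlap and a costly ring the forecaster concluded that the barrier should lie well above those of ordinary thermal rearrangements.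

On to the calculated geometry. The carbon on the move is what I want to locate, starting with the bond it makes to oxygen. The optimised saddle point has C2-O3 at 1.79 Å at the transition state, against C2-O3 at 1.36 Å at the product end of the path. The blind forecast of 1.90 Å for C2-O3 at the transition state came out 0.11 Å too long, which counts as a hit. Next the bond that C2 is leaving. It starts as N1-C2 at 1.40 Å at the reactant end of the path, and the saddle point shows N1-C2 at 1.76 Å at the transition state. For this stretch, the forecast of 2.00 Å for N1-C2 came out 0.24 Å too long. The ring bond is the remaining one: the calculation finds N1-N6 at 1.43 Å, to set beside N1-N6 at 1.44 Å at the product end of the path.

Lengths alone do not say how far each bond has come, so bond orders next. A note on definitions: the charges are IAO charges and the bond orders are of Wiberg's kind, in the IAO basis, at B3LYP-D3(BJ)/def2-SVP. For the migrating carbon I get C2-O3 with a bond order of 0.52 at the transition state and N1-C2 with a bond order of 0.58. In terms of progress, C2-O3 stands at 49% of its change in bond order, and N1-C2 stands at 47% of its change in bond order. Along the path C2-O3 and N1-C2 change together. The ring closure is a separate matter: N1-N6 stands at 96% of its change in bond order at the transition state, and along the path N1-N6 changes before N1-C2. The nitroso bond appears as N6-O3 with a bond order of 1.12 at the transition state. Over the whole set, the three forming and breaking bonds have made 64% of their change in bond order on average. Where that places the saddle point on the path: the blind forecast that the transition state would be late holds: this is a late transition state.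

Charges on the two ends of the shift, reactant beside saddle point. On the carbon there is a charge of -0.03 e on C2 at the reactant end of the path and then a charge of 0.05 e on C2 at the transition state. On the oxygen there is a charge of -0.33 e on O3 at the reactant end of the path and then a charge of -0.41 e on O3 at the transition state.

Finally the energies. Convention for these notes: the level is ωB97M-V/def2-TZVP//B3LYP-D3(BJ)/def2-SVP in the gas phase and the energies are given in electronic energy, unless something else is named; a barrier is counted from the minimum at the reactant end of the path. From one minimum to the other the step has a reaction energy of 36.1 kcal/mol in electronic energy between the minima at the two ends of the path at ωB97M-V/def2-TZVP//B3LYP-D3(BJ)/def2-SVP in the gas phase. The climb to the four-membered saddle point is a barrier in electronic energy above the minimum at the reactant end of the path at ωB97M-V/def2-TZVP//B3LYP-D3(BJ)/def2-SVP in the gas phase that comes to 91.9 kcal/mol. The blind forecast of 55.0 kcal/mol for the barrier in electronic energy above the minimum at the reactant end of the path at ωB97M-V/def2-TZVP//B3LYP-D3(BJ)/def2-SVP in the gas phase came out 36.9 kcal/mol too low.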